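Two bonds have to be made in `c1ccc([C:8]#[N+:4][S-:3])cc1.Brc1ccc([C:5]#[CH:9])cc1>>Brc1ccc(-[c:5]2[c:8](-c3ccccc3)[n:4][s:3][cH:9]2)cc1`, C8-C5 and S3-C9, and the two triple bonds C8-N4 and C5-C9 have to give up their triple character. The step drawn here, read from left to right, is a 1,3-dipolar cycloaddition of a nitrile sulfide to an alkyne. The molecule `[S-:3][N+:4]#[C:8]c1ccccc1` carries a three-atom chain on a phenyl ring: a ring carbon bears C8, C8 is triply bonded to N4, and N4 is singly bonded to S3. N4 carries the formal positive charge, and S3, at the open end of the chain, carries the formal negative charge. The other molecule, `[CH:9]#[C:5]c1ccc(Br)cc1`, has its triple bond between C5 and C9. C5 bears a phenyl ring with a bromine atom in the para position, and C9 bears one hydrogen. Each outer atom of the chain meets one end of that triple bond: C8, with its phenyl ring, meets the aryl-bearing C5, and S3 meets the hydrogen-bearing C9. The product as drawn, `Brc1ccc(-[c:5]2[cH:9][s:3][n:4][c:8]2-c2ccccc2)cc1`, is a neutral isothiazole, a five-membered ring. Its ring runs from C5 to C8, on to N4, S3 and C9, and back to C5. The phenyl ring on C8 and the para-bromophenyl ring on C5 stand on neighbouring ring atoms, and the formal charges of N4 and S3 are gone. Every barrier here is an electronic energy at B3LYP-D3(BJ)/def2-SVP; each barrier stands above the separated molecules; the structures are the gas-phase ones throughout, and a solvent model is laid on them in single-point calculations. For this step a barrier of 5.0 kcal/mol in the gas phase stands beside one of 8.0 kcal/mol in a conductor-like polarizable continuum model of acetonitrile, and the shift is +3.0 kcal/mol. Looking at all 413 counted steps of this class, a median shift of +2.5 kcal/mol is found, and a span of +1.9 kcal/mol to +3.8 kcal/mol for eight of ten; this step is one of the counted; it lies within that span. With a further step of the class in view, its barrier in the gas phase plus 2.5 kcal/mol stands for the one in the conductor-like model of acetonitrile; the margin on that is 1.3 kcal/mol, the farthest that the span runs from its median; no error of a continuum model is in that margin, only the spread of the shift; the margin of this class is larger than half of its median shift (1.3 kcal/mol against 2.5 kcal/mol): in eight of ten counted steps the barrier shifts the same way, by +1.9 kcal/mol at one end and +3.8 kcal/mol at the other. Worked through for this step, 5.0 kcal/mol plus 2.5 kcal/mol equals 7.5 kcal/mol; in the conductor-like model of acetonitrile the calculation finds 8.0 kcal/mol; the gap, 0.5 kcal/mol, lies inside the margin; the barrier in the gas phase, left as it is, lies 3.0 kcal/mol from the value computed in the conductor-like model of acetonitrile.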